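In `C[C:6](=O)[NH:1][CH2:9]O>>[H]/[N:1]=[CH:9]\O.C[CH:6]=O`, the reacting atoms lie along one open chain: C6 is a carbonyl carbon that bears a methyl group, N1 is an amide nitrogen with one hydrogen, and C9 is a methylene carbon on N1 that carries a hydroxyl group and two hydrogens, one of them H9. What changes in this step is this: a carbon-hydrogen bond forms, a carbon-hydrogen bond breaks, a carbon-nitrogen bond breaks and a carbon-nitrogen single bond becomes a double bond; the class of this step holds steps that start from one molecule, taken from two public data sets and computed anew, that share one pattern of such changes with it. The sorting looks at the changing bonds and at which of them share an atom, at nothing beyond in the molecule; the members hold up to 10 non-hydrogen atoms. The reactant is a secondary amide with a hydroxymethyl group on nitrogen; C6 and C9 stand on either side of N1 and share no bond as drawn. H9 is the atom that changes partners: C9-H9 breaks and C6-H9 forms. N1-C6 breaks, and this severs the amide linkage and divides the one molecule into two. C9-N1 rises to a double bond. At the saddle point, C6, N1, C9 and H9 form a ring of four atoms. Two molecules result: acetaldehyde, `C[CH:6]=O`, in which H9 is the aldehyde hydrogen on C6, and formimidic acid, `[H]/[N:1]=[CH:9]\O`, in which N1 bears one hydrogen and a double bond to C9, and C9 bears the hydroxyl group and one hydrogen. In this class one molecule passes through the saddle point; its barriers here are measured from the minimum at the reactant end of the path, at B3LYP-D3(BJ)/def2-SVP, on that level's own geometries and harmonic frequencies, the gas ideal at 1 atm, 298.15 K. A free energy of activation holds more than the electronic barrier: the changes in zero-point energy and thermal enthalpy, and the entropy change times minus the temperature. The electronic barrier of this step, 83.3 kcal/mol, becomes 79.7 kcal/mol in free energy: the correction amounts to -3.6 kcal/mol. -3.5 kcal/mol is the median correction over 83 of the class's steps, and -5.1 kcal/mol to -2.4 kcal/mol holds four in five of them; the step told here lies inside that range. A margin of 1.6 kcal/mol around the electronic barrier less 3.5 kcal/mol took in at least four in five of these steps: keep it for a further step. Checked on this step itself: 79.8 kcal/mol from the rule, 79.7 kcal/mol from the calculation, a distance of 0.1 kcal/mol, inside the margin.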